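Which bonds change in this step, between which atoms, and how high is its barrier? As drawn in `CC(=O)N(C)c1cc[c:9]([N+:4]#[C-:5])cc1>>CC(=O)N(C)c1cc[c:9]([C:5]#[N:4])cc1`, C9 is a carbon of a benzene ring and bears the isocyano group, with N4 attached to C9 and C5 at the open end of that group. The step drawn here, read from left to right, is a rearrangement of an isocyanide to a nitrile.

In the reactant, C9 carries no hydrogen: its three neighbours are two ring carbons and N4. Each of the two ring carbons next to C9 bears one hydrogen, and no other group stands on either of them. N4 has two neighbours, C9 and C5, and carries a formal positive charge. C5 has N4 as its one neighbour and carries a formal negative charge. A triple bond joins N4 and C5 in both structures. Across the ring from C9, in the para position, sits an amide nitrogen with a methyl group and an acetyl group on it. The benzene ring has six carbons, and this far end of the molecule is drawn alike on both sides of the arrow.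

Reactant and product hold the same atoms: nothing is added or removed, and no hydrogen changes its place. Two bonds change, both at C9. C9-C5 forms and C9-N4 breaks. N4 and C5 stay joined to each other, and the link to the ring passes from N4 to C5. The product has a new bond from the ring to carbon: C9 now bears C5, N4 is the terminal atom of a cyano group, and neither N4 nor C5 carries a formal charge.

The geometries come from B3LYP-D3(BJ)/def2-SVP; the barriers, electronic energies in the gas phase, count from the reactant at its lowest located minimum. This step's barrier reads 41.8 kcal/mol at B3LYP-D3(BJ)/def2-SVP and 39.0 kcal/mol at B3LYP-D3(BJ)/def2-TZVP, a move by -2.8 kcal/mol. Over 192 steps of the class, computed alike, that change has a median of -2.8 kcal/mol; its middle eight tenths run from -3.4 kcal/mol to -2.5 kcal/mol: this step lies inside that span. Add the class's median to a barrier at B3LYP-D3(BJ)/def2-SVP: in eight of ten or more of these steps the sum lay within 0.6 kcal/mol of the barrier at B3LYP-D3(BJ)/def2-TZVP; on a next step of the class allow for as much. Tried on this step: 39.0 kcal/mol expected, 39.0 kcal/mol found at B3LYP-D3(BJ)/def2-TZVP: off by 0.0 kcal/mol, inside the allowance.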